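`n1c(c[c:2]([C:1]([N:4]([CH3:5])[c:6]2[cH:7]cccn2)=[O:3])c2cnn(c21)C(C)C)-c1sccc1` is case A. Starting at its isopropyl group, I walk across the pyrazole ring into the fused pyridine ring, which also carries a thiophene ring, and land on ring carbon C2. C2 holds carbonyl carbon C1 with O3, and C1 is bonded to N4, which carries methyl carbon C5 and C6 of a pyridine ring, with the ring nitrogen beside C6.

`Fc1ccc(O[C@H]2CC[C@@H:8](CC2)[C:13](=[O:14])[N:12]([CH3:10])[c:11]2ccc(c[c:9]2C)CN2C[C@@H](NCC2)C)cc1` is case B. This time I start at the methylpiperazine ring and follow a methylene link to a benzene ring, then reach C11, whose neighbour C9 holds a methyl group. N12 sits on C11 and carries methyl carbon C10 and carbonyl carbon C13 with O14. C13 sits on C8 of a cyclohexane ring, and the far carbon of that ring holds a fluorophenoxy group.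

Alike at the moving part: a carbonyl carbon on a nitrogen that bears a methyl group and an aromatic ring. Different: the carbonyl neighbour is aromatic C2 in case A and cyclohexane C8 in case B, and the ring on nitrogen is a pyridine in case A and a methyl-bearing benzene in case B.

In each the step is a turn about the carbon-nitrogen bond in an N-aryl amide. I read the same set of points for each molecule. The neural network potential OrbMol v2 produced both geometries and energies. Case A first.

C5 and C6 of case A trade places: C5 is on the side of O3 in the form it leaves, C6 in the form it reaches. The torsion O3-C1-N4-C5 of case A goes from about 10° in the form it leaves to 73° at the saddle and to about 155° in the form it reaches. The torsion O3-C1-N4-C6 of case A is about -160° in the form it leaves, -72° at the saddle and about -15° in the form it reaches. At the transition state both groups on N4 of case A lean toward O3, one on each face of the carbonyl plane. C1-N4 of case A moves from 1.37 Å through 1.44 Å in the transition structure to 1.38 Å. At the transition state the sum of the three bond angles at N4 of case A comes to about 350°; it is 359° in the form it leaves and 359° in the form it reaches. A turn about C2-C1 of case A comes with the motion, and the group joined through N4-C6 of case A turns as well. The tilt about N4-C6, counted from flat, of case A is about 45° in the form it leaves, about 25° at the saddle point and about 20° in the form it reaches. The measure is gas-phase electronic energy, from the starting minimum. The path crosses a saddle point 10.9 kcal/mol above the start for case A. Each barrier comes from one starting conformer only. The step of case A ends 2.6 kcal/mol above its start, leaving a barrier of 8.3 kcal/mol for the way back of case A. The potential was trained to match ωB97M-V/def2-TZVPD.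

The side of O14 of case B is held by C10 in the form it leaves and by C11 in the form it reaches. The torsion O14-C13-N12-C10 of case B is about 5° in the form it leaves, 78° at the saddle and about 180° in the form it reaches. The torsion angle O14-C13-N12-C11 of case B reads -59° at the saddle point, against about 175° in the form it leaves and about 0° in the form it reaches. At the transition state both groups on N12 of case B lean toward O14, one on each face of the carbonyl plane. In the form it leaves C13-N12 of case B is 1.37 Å, at the saddle point 1.44 Å, in the form it reaches 1.37 Å. At the transition state the angle sum at N12 of case B comes to about 345°; it is 359° in the form it leaves and 360° in the form it reaches. At the transition state C13-O14 of case B comes to 1.20 Å; it is 1.22 Å in the form it leaves and 1.22 Å in the form it reaches. C11-N12 of case B turns as well on the way, and a turn about C13-C8 of case B comes with the motion. The twist about C11-N12 (zero when flat) of case B is about 75° in the form it leaves, about 50° at the transition state and about 75° in the form it reaches. The path here takes a climb of 22.1 kcal/mol to the saddle point for case B. The end of case B lies 9.4 kcal/mol above the start, and 12.7 kcal/mol for the reverse step of case B remain. A single transition state was found for each molecule, and others may exist.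

Now the side-by-side, with the drawings open. Case B has the higher barrier, 11.2 kcal/mol above that of case A. I look back here at the rings around C2 and C8. These molecules differ in more than the groups next to the axis.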